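Student: How high is the barrier of this step, and how far does that number differ from one level to the next?

Tutor: Begin with the structures, before any energy. Take the step as drawn: `CS[c:1]1o[cH:4][cH:9][cH:6]1.C[C:2](C(=O)C(F)(F)F)=[CH2:7]>>CS[C@:1]12O[C@H:4]([CH:9]=[CH:6]1)[C@:2](C)(C(=O)C(F)(F)F)[CH2:7]2` In the five-membered ring on the left, C1 carries the methylthio group and stands next to the ring oxygen. C4 is the other carbon next to that oxygen, and it carries only hydrogen. C6 and C9 complete the ring. In the second molecule, C2 carries a methyl group and the trifluoroacetyl group, while C7 is a methylene end.

As drawn, from left to right, this step is a Diels-Alder reaction.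

Two bonds form, C1-C7 and C4-C2. C1-C6 drops to a single bond, C9-C4 drops to a single bond, and C7-C2 drops to a single bond, while C6-C9 rises to a double bond.

The saddle point and the minima on both sides were optimised at B3LYP-D3(BJ)/def2-SVP, and each other level here is a single point on those geometries. At the saddle point the reacting atoms form a ring of six atoms, and the transition state is endo, with the trifluoroacetyl group as its reference group.

Two things stand open. How high does this saddle point lie, and what is the energy of the product against the two reactants? And what do the other levels give for the same structures?

The level is B3LYP-D3(BJ)/def2-SVP in the gas phase, the energies are given in electronic energy and a barrier is counted from the separated molecules, unless something else is named. For the climb to the saddle point, the calculation gives a barrier of 11.5 kcal/mol above the separated molecules, in electronic energy at B3LYP-D3(BJ)/def2-SVP in the gas phase. The two ends of the step differ by a reaction energy that comes to -9.1 kcal/mol between the separate, relaxed molecules of the two sides, in electronic energy at B3LYP-D3(BJ)/def2-SVP in the gas phase.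

Now take the single points in turn, beginning with the one that keeps the basis set. The saddle point now comes out at a barrier of 8.8 kcal/mol above the separated molecules, in electronic energy at PBE0-D3(BJ)/def2-SVP//B3LYP-D3(BJ)/def2-SVP in the gas phase. Its two ends differ by a reaction energy that comes to -17.8 kcal/mol between the separate, relaxed molecules of the two sides, in electronic energy at PBE0-D3(BJ)/def2-SVP//B3LYP-D3(BJ)/def2-SVP in the gas phase. Set against B3LYP-D3(BJ)/def2-SVP, PBE0-D3(BJ)/def2-SVP//B3LYP-D3(BJ)/def2-SVP lowers the barrier, counted from the separated molecules, by 2.7 kcal/mol; both barriers are in electronic energy in the gas phase.

One single point remains, and it changes the basis set as well. Here the saddle point stands at a barrier of 17.4 kcal/mol above the separated molecules, in electronic energy at ωB97M-V/def2-TZVP//B3LYP-D3(BJ)/def2-SVP in the gas phase. For the two ends, this single point has a reaction energy that comes to -13.3 kcal/mol between the separate, relaxed molecules of the two sides, in electronic energy at ωB97M-V/def2-TZVP//B3LYP-D3(BJ)/def2-SVP in the gas phase. Set against B3LYP-D3(BJ)/def2-SVP, ωB97M-V/def2-TZVP//B3LYP-D3(BJ)/def2-SVP raises the barrier, counted from the separated molecules, by 5.9 kcal/mol; both barriers are in electronic energy in the gas phase.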